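In the reactant of `COC(=O)[C:7]1=[CH:4][C@@H:6]2C[C@H](CC#N)[C@H:5]1[O:2][C:1]2=O>>COC(=O)[C:7]1=[CH:5][C@@H](CC#N)C[CH:6]=[CH:4]1.O=[C:1]=[O:2]`, a methyl ester group sits on C7, an alkene carbon double-bonded to C4. C4 carries one hydrogen and is bonded to C6, and C7 is bonded to C5. A six-membered carbon ring runs through C7, C4, C6, a methylene carbon, a carbon bearing a cyanomethyl group, and C5, with the cyanomethyl-bearing carbon adjacent to C5. C5 and C6 each carry one hydrogen and are joined a second way, through a chain of two atoms: C5 carries the ring oxygen O2, O2 is bonded to the carbonyl carbon C1, and C1 is bonded to C6. The reaction breaks two bonds, C6-C1 and C5-O2. In the carbon ring, C6-C4 rises to a double bond, C7-C5 rises to a double bond, and C4-C7 drops to a single bond. The new ring has two carbon-carbon double bonds, and C5 and C6 are now alkene carbons that have each given up their link to the departing unit. That unit is C1 with O2 and the carbonyl oxygen, a molecule of carbon dioxide in which O2-C1 rises to a double bond.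

As drawn, this reaction is a retro-Diels-Alder loss of carbon dioxide from the bicyclic adduct of a 2-pyrone and an alkene; a card (the numbers of one class's reactions, counted together) of that class is counted over 57 such reactions that we have computed ourselves; all of them start from the adduct of 2-pyrone, methyl 2-pyrone-3-carboxylate or methyl 2-pyrone-5-carboxylate, and a monosubstituted alkene. Electronic energies throughout, at ωB97M-V/def2-TZVP//B3LYP-D3(BJ)/def2-SVP in the gas phase; barriers are measured from the minimum at the reactant end of the path. Eight of ten barriers of the card lie between 35.9 kcal/mol and 39.8 kcal/mol; the median is 38.5 kcal/mol. For a member left out, the estimate by the others' median lies 1.1 kcal/mol from its calculated barrier on the mean; it comes within two kcal/mol for 81% of the members. Estimated from the other members alone, this reaction's barrier is 38.4 kcal/mol. Computed, this reaction's barrier comes to 39.5 kcal/mol. Against the card's middle eight tenths this barrier lies inside the span. The estimate missed by 1.1 kcal/mol, too low; that is about as large as the card's mean error of 1.1 kcal/mol. At the saddle point, in eight of ten of the card's reactions C6-C1 measures between 1.79 Å and 1.84 Å; the card's estimate is 1.83 Å, the calculated length 1.84 Å; in eight of ten of the card's reactions C5-O2 measures between 2.12 Å and 2.19 Å; the card's estimate is 2.14 Å, the calculated length 2.12 Å.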